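Which bonds have to be made and which broken, and between which atoms? You can answer that from the drawing: `CC(=O)[N-:8]/[N+:6](C)=[N:2]/C(F)(F)F.CS[C:5]#[CH:9]>>CS[C:5]1=[CH:9][N:2](C(F)(F)F)[N:6](C)[N:8]1C(C)=O`. The step drawn here, read from left to right, is a 1,3-dipolar cycloaddition of an azimine to an alkyne.

Two bonds form, N2-C9 and N8-C5. Does anything break? As drawn, no bond is lost outright: N2-N6 drops to a single bond, and the C5-C9 triple bond of the alkyne is a double bond on the product side.

Now take the molecules one at a time. On the left you have the azimine, a chain of three nitrogens: N8, N6 and N2. N8 carries the negative formal charge and an acetyl group, attached through its carbonyl carbon. N6, in the middle, carries the positive formal charge and a methyl group. N2 carries a trifluoromethyl group. What is its partner? It is a small alkyne with one hydrogen on C9 and a methylthio group on C5, attached through sulfur.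

And the product? You get one molecule with a ring of five atoms: C5, C9, N2, N6 and N8. Which end of the alkyne is joined to which end of the chain? C9, the carbon with the hydrogen, is bonded to N2, the nitrogen with the trifluoromethyl group. C5, the carbon with the sulfur, is bonded to N8, the nitrogen with the acetyl group. The product, as you see from its drawing, has no formal charges.

Reaction energies are differences between the separate, relaxed molecules of the two sides; the geometries come from B3LYP-D3(BJ)/def2-SVP and stay the same at both levels; all energies are electronic energies in the gas phase. This step's reaction energy is -63.4 kcal/mol at M06-2X/def2-TZVP and -65.1 kcal/mol at ωB97M-V/def2-TZVP, a shift of -1.7 kcal/mol. In this class, with 413 steps counted, shifts run from -3.7 kcal/mol to -1.8 kcal/mol in eight cases of ten, with a median of -2.8 kcal/mol; this step, one of those counted, lies over that span. With a further step of this class in hand, its reaction energy at M06-2X/def2-TZVP less 2.8 kcal/mol stands for the one at ωB97M-V/def2-TZVP, give or take 1.0 kcal/mol, as far as that span reaches from the median; the margin tells how well the one level can stand in for the other in this class, not how accurate either is. This step by the rule: -63.4 kcal/mol less 2.8 kcal/mol comes to -66.2 kcal/mol, where ωB97M-V/def2-TZVP gives -65.1 kcal/mol, 1.1 kcal/mol away, outside the margin.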